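In the reaction `N#C[C@@H]1[O:4][C@@H:6]1[CH3:9]>>N#C[C@@H]1[O+:4]=[C-:6]1.[CH4:9]`, the carbon C6 of an epoxide ring bears a methyl group, whose carbon is C9, and a hydrogen, H6; the ring oxygen O4 is bonded to C6, and the third ring atom, a carbon next to C6 and O4, bears a cyano group and a hydrogen. A carbon-hydrogen bond forms, a carbon-carbon bond breaks, a carbon-hydrogen bond breaks and a carbon-oxygen single bond becomes a double bond: this pattern the step shares with the other members of its class, steps that start from one molecule, all from two public data sets, all recomputed at one level. In the steps of one class the same bonds change and the same ones share an atom; the members have at most 10 non-hydrogen atoms. The reactant, `[CH3:9][C@H:6]1[O:4][C@H]1C#N`, is one neutral molecule with no formal charge on any atom, and as drawn both of its ring carbons are stereocentres. Two bonds break at C6: C6-H6 and C9-C6. One bond forms between the two atoms that these breaks part from C6: C9-H6, which gives C9 a fourth hydrogen and makes methane, `C`. C6-O4 rises to a double bond. What is new in the other product, `N#C[C@H]1[C-:6]=[O+:4]1`, is that double bond within the ring, with a formal positive charge on O4 and a formal negative charge on C6, which now has two neighbours in place of four and bears no hydrogen. C6 is no stereocentre in this product. At the saddle point three of the four named atoms form a ring, and the fourth lies outside it. In this class one molecule passes through the saddle point; level, geometries and harmonic frequencies: B3LYP-D3(BJ)/def2-SVP; an ideal gas, 298.15 K, 1 atm; barriers count from the minimum at the reactant end of the path. To the electronic barrier are added the changes in zero-point energy and thermal enthalpy and the entropy term, which is minus the temperature times the change in entropy. -4.9 kcal/mol: that is the correction of this step, whose barrier is 92.9 kcal/mol in electronic energy and 88.0 kcal/mol in free energy. One molecule keeps its translation and nearly all its rotation: the entropy term alone comes to -0.7 kcal/mol. The class is counted over 199 steps: their median correction is -4.2 kcal/mol, and four in five of them fall between -6.1 kcal/mol and -3.2 kcal/mol; the step told here lies inside that range. With only the electronic barrier of a further step in hand: take off 4.2 kcal/mol, keep 1.9 kcal/mol as margin; at least four of five counted steps lay inside. The rule's answer for this step is 88.7 kcal/mol, the calculated barrier 88.0 kcal/mol; they part by 0.7 kcal/mol: inside the margin.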